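`Cl[C:10]1=[C:7](c2ncco2)[O:5][C:1](=[O:2])[C:9]1=[O:3]`

What has to happen to O5-C1 and C1-C9, and which bonds have to be made, in `Cl[C:10]1=[C:7](c2ncco2)[O:5][C:1](=[O:2])[C:9]1=[O:3]>>[O+:2]#[C-:1].Cl[C:10]([C:7](c1ncco1)=[O:5])=[C:9]=[O:3]`?

As drawn, from left to right, this step is a loss of carbon monoxide from a furan-2,3-dione to an alpha-oxoketene.

Both bonds break, and both belong to C1. No two atoms that stand apart in the reactant are joined in the products. The new bonds on the product side are new in order alone.

What is the reactant? `[O:2]=[C:1]1[O:5][C:7](c2ncco2)=[C:10](Cl)[C:9]1=[O:3]` holds a five-membered ring of C1, C9, C10, C7 and O5. C1 carries O2 as a carbonyl group, C9 carries O3 as a second one, and C10-C7 is the double bond of the ring.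

What becomes of C1? It leaves with O2 as carbon monoxide, `[C-:1]#[O+:2]`. C1-O2 rises to a triple bond, with a formal negative charge on C1 and a formal positive charge on O2.

What becomes of the rest? The ring opens to the chain `[O:3]=[C:9]=[C:10](Cl)[C:7](=[O:5])c1ncco1`. O5-C7 rises to a double bond, and C7 is a ketone carbon in this product. C10-C7 drops to a single bond, and C9-C10 rises to a double bond. C9 stands between C10 and O3 in the ketene unit.

What sits at the reacting atoms? C10 bears a chlorine atom. C7 bears an oxazole ring, joined through the carbon between its nitrogen and its oxygen.

By reaction energy is meant the difference between the separate, relaxed molecules of the two sides; only the level of the energy changes: the geometries are those of B3LYP-D3(BJ)/def2-SVP; electronic energies in the gas phase are used throughout.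

The reaction energy of this step is 23.3 kcal/mol at B3LYP/def2-SVP, 26.2 kcal/mol at B3LYP-D3(BJ)/def2-SVP: the reaction energy shifts by +2.9 kcal/mol.

Over 350 counted steps of this class, the same change of level shifts the reaction energy by +3.0 kcal/mol in the median, by +2.6 kcal/mol to +3.2 kcal/mol in eight of ten; among those counted, this step lies inside that span.

As to a further step of the class, add 3.0 kcal/mol to the value at B3LYP/def2-SVP, and the result estimates its reaction energy at B3LYP-D3(BJ)/def2-SVP; the margin is 0.4 kcal/mol, as far as that span reaches from the median; such a margin covers the move from one level to the other and says nothing of the error left at the second.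

On this step: 23.3 kcal/mol plus 3.0 kcal/mol gives 26.3 kcal/mol; the calculation at B3LYP-D3(BJ)/def2-SVP has 26.2 kcal/mol; 0.1 kcal/mol apart, inside the margin. With the geometries unchanged, a better level, ωB97M-V/def2-TZVP, gives this step a reaction energy of +18.4 kcal/mol.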